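`O=[CH:6]C(O)(O)O.C[CH:8]=[CH2:4]`

The bonds C4-C6 and C8-H6 have to be made and the bond C6-H6 has to be broken in `O=[CH:6]C(O)(O)O.C[CH:8]=[CH2:4]>>C[CH2:8][CH2:4][C:6](=O)C(O)(O)O`. This step is classed by the bonds that change in it: a carbon-carbon bond forms, a carbon-hydrogen bond forms, a carbon-hydrogen bond breaks and a carbon-carbon double bond becomes a single bond; the other members are steps that start from two molecules, taken from a public data set and computed anew, that share this pattern. The class takes in which changing bonds share an atom and leaves out all else in a structure; in size the members go up to 10 non-hydrogen atoms. What are you looking at in the two molecules? In `O=[CH:6]C(O)(O)O` you have an aldehyde: C6 carries the doubly bonded oxygen, the hydrogen H6 and a carbon with three hydroxyl groups on it. In `[CH2:4]=[CH:8]C` you have propene: C4 is its methylene end, and C8 is the inner alkene carbon, bearing one hydrogen and the methyl group. What becomes of the double bond between these two carbons? C4-C8 drops to a single bond. Which atoms take part in the ring at the saddle point? The reacting atoms C4, C6, H6 and C8 form a ring of four atoms there. What is new in the product, `C[CH2:8][CH2:4][C:6](=O)C(O)(O)O`? C6 is now a ketone carbon, C4 is a methylene group between C6 and C8, and C8 is a second methylene group, bearing the former H6, its other hydrogen and the methyl group. On geometries from B3LYP-D3(BJ)/def2-SVP throughout: electronic energies in the gas phase, with barriers from the separated molecules. +0.2 kcal/mol: by so much this step's barrier moves from M06-2X/def2-TZVP, 39.1 kcal/mol, to ωB97M-V/def2-TZVP, 39.3 kcal/mol. Among the 86 steps of its class computed alike the median move is -0.3 kcal/mol; between -1.8 kcal/mol and +0.8 kcal/mol lie eight of ten: this step lies inside that span. The class's median move is small, -0.3 kcal/mol, so it is the allowance that counts; what carries over to a next step computed alike is the barrier at M06-2X/def2-TZVP plus the class's median, with an allowance of 1.5 kcal/mol, as an estimate of the barrier at ωB97M-V/def2-TZVP: it held in eight of ten or more of these steps. Taken as it is, this step's barrier at M06-2X/def2-TZVP misses the one at ωB97M-V/def2-TZVP by 0.2 kcal/mol; with the median added the sum reads 38.8 kcal/mol and misses by 0.5 kcal/mol: within the allowance; for this one step adding the median widens the miss. The 86 steps counted include this step.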